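Exam question: starting from the two structures, which bonds change in this step, where on its path does the transition state lie, and how high is the barrier?

In `CC[C:3]#[N+:6][CH2-:2]`, C3 carries an ethyl group and is triple-bonded to N6. N6 bears the formal positive charge and is joined to C2, a methylene end that bears the formal negative charge. The three atoms C3, N6 and C2 thus form a chain with a carbon at each end. In `CCC(=O)/[CH:7]=[CH:5]/C`, C7 and C5 are joined by a double bond. C7 carries a hydrogen and a carbonyl group, whose carbon also bears an ethyl group; C5 carries a hydrogen and a methyl group. The step ends in `CCC(=O)[C@@H:7]1[C:3](CC)=[N:6][CH2:2][C@H:5]1C`. This product holds a five-membered ring with one nitrogen in it. In that ring C3 is double-bonded to N6 and still carries its ethyl group, C7 still carries the carbonyl group, and C5 still carries the methyl group.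

The step drawn here, read from left to right, is a 1,3-dipolar cycloaddition of a nitrile ylide to an alkene.

Setting the two sides against each other, two bonds form, C3-C7 and C2-C5, so the chain of C3, N6 and C2 closes onto C7 and C5. In the same step C7-C5 drops to a single bond. Along the path the bonds change in one stage.

Unless something else is named, an energy here is an electronic energy at B3LYP-D3(BJ)/def2-SVP in the gas phase and a barrier is counted from the complex of the two partners. By bond order is meant the Wiberg bond order in the IAO basis, by charge the IAO charge.

On the computed path, the pairs to watch are C3 with C7 and C2 with C5: once 24% of the stretch of the path in which the bonds change lies behind, the electronic energy at B3LYP-D3(BJ)/def2-SVP in the gas phase has come to 4.5 kcal/mol above the complex of the two partners; C3-C7 measures 2.64 Å (bond order 0.08), C2-C5 measures 2.73 Å (0.14).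

Where on the path does the transition state lie? The transition state is reached at 37% of the stretch of the path in which the bonds change. The two forming bonds have made 20% of their change in bond order at the transition state, on average: by that measure (under 40% early, over 60% late) it is early; where it lies on the way, in per cent of the stretch, is another measure. At the transition state the carbonyl group on C7 is s-trans, its oxygen on the side of its bond to C7 away from the double bond C7-C5.

How high is the barrier? The calculation gives a 5.2 kcal/mol barrier above the complex of the two partners, in electronic energy at B3LYP-D3(BJ)/def2-SVP in the gas phase. The same transition state carries a 6.5 kcal/mol barrier above the complex of the two partners, in electronic energy at ωB97M-V/def2-TZVP//B3LYP-D3(BJ)/def2-SVP in the gas phase.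

Then the bonds to look at are again C3-C7 and C2-C5: once 51% of the stretch of the path in which the bonds change lies behind, the electronic energy at B3LYP-D3(BJ)/def2-SVP in the gas phase has come to 2.8 kcal/mol above the complex of the two partners; C3-C7 measures 2.39 Å (bond order 0.27), C2-C5 measures 2.24 Å (0.45).

At 51% of that stretch the path is not yet at its end: the energy there lies 63.5 kcal/mol above the minimum at the product end of the path. The step has a reaction energy that comes to -60.7 kcal/mol between the minima at the two ends of the path, in electronic energy at B3LYP-D3(BJ)/def2-SVP in the gas phase. This step's reaction energy is better taken from ωB97M-V/def2-TZVP, which on the same geometries gives -70.2 kcal/mol.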